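The forecaster saw two drawn structures, the list of bonds that change, and the method to be used. It saw no energy, no length and no bond order. The reactant is `O=[C:3](CO)[CH:6]=[O:9]`, a formyl group C6 with its oxygen O9, attached to a keto carbon C3 that also carries a hydroxymethyl group. The product is `O=[C:3](CO)[O+:9]=[CH-:6]`.

What has to happen can be read off the drawings. C3-C6 breaks and C3-O9 forms, so the acyl carbon moves from the formyl carbon to the formyl oxygen. In the product C6 keeps only its hydrogen and O9, and it is drawn with a negative formal charge next to a positive oxygen. At the saddle point the reacting atoms C3, C6 and O9 make up a ring of three atoms.

How did the forecaster get from there to a barrier? The forecaster reasoned that the product would be a carbene-like species lying high above the dicarbonyl reactant. It reasoned that the acyl group should migrate poorly toward oxygen, since its own carbonyl would pull electron density away. The forecaster thought that C6 would find support only in its hydrogen and the oxygen lone pair. The cost of the step was therefore expected to be that of unmasking a carbene from an aldehyde, and the climb was expected to be very high.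

What look did it give the transition state? The forecaster pictured C3 bridging C6 and O9. The forecaster argued that a product so high in energy should pull the saddle point toward itself, so that the transition state would come late. The breaking bond was expected to be stretched well beyond a single bond, and the forming bond was expected to stand close to its final length.

Now the geometry. In the optimised structures the forming bond appears as C3-O9 measuring 1.57 Å at the transition state, on its way to C3-O9 measuring 1.42 Å at the product end of the path. The blind forecast of 1.55 Å for C3-O9 at the transition state is 0.02 Å shorter than the calculated value and counts as a hit.

The breaking bond starts as C3-C6 measuring 1.53 Å at the reactant end of the path, and the saddle point has C3-C6 measuring 1.84 Å at the transition state. On this distance, the forecast of 2.00 Å for C3-C6 is 0.16 Å longer than the calculated value.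

How far have the bonds come in electronic terms? A convention is needed: by bond order is meant the Wiberg bond order in the IAO basis, by charge the IAO charge, at B3LYP-D3(BJ)/def2-SVP. The calculation finds C3-O9 with a bond order of 0.61 at the transition state and C3-C6 with a bond order of 0.44. The formyl carbon-oxygen bond is found as C6-O9 with a bond order of 1.63. Expressed as progress, C3-O9 has covered 65% of the way to its product bond order, and C3-C6 has covered 54% of the way to its product bond order. Further, the two forming and breaking bonds have made 60% of their change in bond order on average, and the path runs in one stage. As to where the saddle point lies along the path, the blind forecast that the transition state would be late does not hold: the transition state is central.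

Where does the charge go? The carbon left behind carries 0.22 e on C6 at the reactant end of the path and 0.00 e on C6 at the transition state. The migrating carbon carries 0.31 e on C3 at the reactant end of the path and 0.47 e on C3 at the transition state.

How high is the climb? For the energies, unless something else is named, an energy here is an electronic energy at M06-2X/def2-TZVP on geometries from B3LYP-D3(BJ)/def2-SVP in the gas phase, and a barrier is counted from the minimum at the reactant end of the path. The two ends of the path are separated by a reaction energy in electronic energy between the minima at the two ends of the path at M06-2X/def2-TZVP//B3LYP-D3(BJ)/def2-SVP in the gas phase that comes to 52.9 kcal/mol. The shift of C3 comes with a barrier of 66.9 kcal/mol in electronic energy above the minimum at the reactant end of the path at M06-2X/def2-TZVP//B3LYP-D3(BJ)/def2-SVP in the gas phase. The blind forecast of 72.0 kcal/mol for the barrier in electronic energy above the minimum at the reactant end of the path at M06-2X/def2-TZVP//B3LYP-D3(BJ)/def2-SVP in the gas phase lies 5.1 kcal/mol over the calculated value.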